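`CN(C)C(=O)[C:8]1=[CH:7][C@@H:6](C)[O:5]1`

Let us begin with what sits where on the board. The reactant holds a ring of four atoms, and one of those atoms is an oxygen. C8 carries the dimethylamide group and is bonded to O5 on one side and, through the ring double bond, to C7 on the other. C7 carries one hydrogen. C6 stands between C7 and O5 and carries a methyl group and one hydrogen, and it is a stereocentre as drawn. So the amide group sits on one end of the ring double bond, and the methyl group sits on the ring carbon next to its other end.

Written out with its labels, the step is `CN(C)C(=O)[C:8]1=[CH:7][C@@H:6](C)[O:5]1>>CN(C)C(=O)[C:8](/[CH:7]=[CH:6]/C)=[O:5]`.

The step drawn here, read from left to right, is a four-electron ring opening of a 2H-oxete.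

Now we read across the arrow. O5-C6 breaks, and the ring is gone. On the right, O5 is a carbonyl oxygen on C8, and C8 is still bonded to the carbonyl carbon of the dimethylamide group. In the product, O5-C8 is drawn as a double bond, C8-C7 as a single bond and C7-C6 as a double bond. The methyl group stays on C6, now at the end of an open chain.

Before we put energies on the board, we fix the conventions: the level is B3LYP-D3(BJ)/def2-SVP in the gas phase and the energies are given in electronic energy, unless something else is named; a barrier is counted from the minimum at the reactant end of the path. The charges are IAO charges and the bond orders are of Wiberg's kind, in the IAO basis.

The bond to watch is O5-C6, the one bond that the drawing breaks. At 5% of the stretch of the path in which the bonds change the electronic energy at B3LYP-D3(BJ)/def2-SVP in the gas phase is 12.1 kcal/mol above the minimum at the reactant end of the path, with O5-C6 at 1.64 Å (bond order 0.83).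

The path runs in one stage.

Where does the transition state lie? The transition state comes at 51% of the stretch of the path in which the bonds change. Judged by how far the bond change has come at the transition state, 46% (under 40% early, over 60% late), the transition state is central; the per cent of the stretch says where it lies on the way, which is another measure.

How high is the climb to that saddle point? The calculation gives a 22.3 kcal/mol barrier in electronic energy above the minimum at the reactant end of the path at B3LYP-D3(BJ)/def2-SVP in the gas phase. Beside it stands a 25.3 kcal/mol barrier in electronic energy above the minimum at the reactant end of the path at ωB97M-V/def2-TZVP//B3LYP-D3(BJ)/def2-SVP in the gas phase.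

At what point on the way has O5-C6 gone through the middle of its change? O5-C6 reaches half of its change at 54% of the stretch of the path in which the bonds change.

We return to O5-C6, the link between the oxygen and the carbon with the methyl group. At 73% of the stretch of the path in which the bonds change the electronic energy at B3LYP-D3(BJ)/def2-SVP in the gas phase is 18.5 kcal/mol above the minimum at the reactant end of the path, with O5-C6 at 2.12 Å (bond order 0.27).

At 73% of that stretch the path is not yet at its end: the energy there lies 46.0 kcal/mol above the minimum at the product end of the path. For the step as drawn, the calculation has a reaction energy of -27.5 kcal/mol in electronic energy between the minima at the two ends of the path at B3LYP-D3(BJ)/def2-SVP in the gas phase.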